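The bonds to be made and broken come from comparing the labels on the two sides of this reaction: `CCS[C@H]1C[C@H:7]2[CH:4]=[CH:8][C@@H:9]1[C:2](=O)[O:6]2>>O=[C:2]=[O:6].CCS[C@H]1C[CH:7]=[CH:4][CH:8]=[CH:9]1`. The step drawn here, read from left to right, is a retro-Diels-Alder loss of carbon dioxide from the bicyclic adduct of a 2-pyrone and an alkene. Which bonds break? C9-C2 and C7-O6 break. Which ones form? No pair of atoms that stands apart on the left is joined on the right. What is the molecule on the left? It is `CCS[C@H]1C[C@H:7]2[CH:4]=[CH:8][C@@H:9]1[C:2](=O)[O:6]2`, a six-membered carbon ring with C7 and C9 as bridgeheads, spanned by a bridge of two atoms, C2 and O6. C2 carries a carbonyl oxygen, and O6 links it to C7. C7 holds one hydrogen, C4 and the ring methylene carbon. C9 holds one hydrogen, C8 and the ring carbon that bears the ethylsulfanyl group. C4 and C8 share the one carbon-carbon double bond of this molecule. What do you find on the right? You find two molecules: carbon dioxide, `O=[C:2]=[O:6]`, built from C2, O6 and the carbonyl oxygen, and `CCS[C@@H]1[CH:9]=[CH:8][CH:4]=[CH:7]C1`, a six-membered carbon ring with two carbon-carbon double bonds. How do the other bonds change? O6-C2 rises to a double bond. C9-C8 and C4-C7 each rise to a double bond, and C8-C4 drops to a single bond. Both levels are run on one set of geometries, from B3LYP-D3(BJ)/def2-SVP; each reaction energy is taken between the separate, relaxed molecules of the two sides; the comparison is of electronic energies in the gas phase. This step's reaction energy is -6.5 kcal/mol at B3LYP-D3(BJ)/def2-SVP and -12.0 kcal/mol at B3LYP-D3(BJ)/def2-TZVP, a shift of -5.5 kcal/mol. Over 384 counted steps of this class, the median shift is -6.7 kcal/mol, with eight of ten between -7.5 kcal/mol and -6.2 kcal/mol; this step, one of those counted, lies over that span. With a further step of this class in hand, take 6.7 kcal/mol off the value at B3LYP-D3(BJ)/def2-SVP, and the result estimates its reaction energy at B3LYP-D3(BJ)/def2-TZVP, usually to within 0.8 kcal/mol, that span's farthest reach from its median; such a margin covers the move from one level to the other and says nothing of the error left at the second. This step by the rule: -6.5 kcal/mol less 6.7 kcal/mol comes to -13.2 kcal/mol; the value computed at B3LYP-D3(BJ)/def2-TZVP is -12.0 kcal/mol; the difference, 1.2 kcal/mol, is outside the margin.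

How often such an estimate holds was counted on some computed cases of the class; for further cases it may hold less often.

On the same geometries the more reliable ωB97M-V/def2-TZVP gives this step a reaction energy of -3.5 kcal/mol.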